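Look at the board with me: `[CH2:7]=[S+:6][O-:5].C/[CH:8]=[CH:2]\c1cccc(C#N)c1>>C[C@@H:8]1[O:5][S:6][CH2:7][C@@H:2]1c1cccc(C#N)c1`. The forecaster thought straight away of the two bonds to be made and expected them to differ. What was it looking at?

The step drawn here, read from left to right, is a 1,3-dipolar cycloaddition of a sulfine (a thiocarbonyl oxide) to an alkene. Partner A is `[CH2:7]=[S+:6][O-:5]`, which bears O5, S6 and C7, and partner B is `C/[CH:8]=[CH:2]\c1cccc(C#N)c1`, which bears C2 and C8.

Read the drawing slowly, as you would at your desk. C7 is the methylene end of a three-atom chain, S6 stands in the middle of that chain, and O5 is its other end. As drawn, S6 carries the formal positive charge and O5 the formal negative one. On the other side, C2 carries the aryl ring with its cyano group, and C8 carries the methyl group. C7-C2 forms and O5-C8 forms. C7-S6 drops to a single bond, and C2-C8 drops to a single bond. The product is a five-membered ring made of C8, O5, S6, C7 and C2.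

What would you reason next with only these structures in hand? The forecaster reasoned that C7 was the softer end of the dipole. It reasoned that C7 would pair with C2, the carbon with the aryl group. The forecaster thought the harder oxygen end would be slower to bind C8. So the forecaster expected O5-C8 to stay longer than C7-C2 at the transition state. Both bonds should still be well short of their product lengths, and the forecaster concluded that the transition state would be central. How high should the climb be? The forecaster judged sulfines to be reactive dipoles and this alkene to be unactivated. It inferred a figure for the barrier from that balance, with a figure for each of the two lengths beside it.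

Now turn to the calculation, where one convention comes in: barriers are counted from the separated molecules; unless something else is named they are given in electronic energy, in the gas phase, at ωB97M-V/def2-TZVP//B3LYP-D3(BJ)/def2-SVP. Where does the product end lie? The calculation gives a reaction energy in electronic energy between the separate, relaxed molecules of the two sides at ωB97M-V/def2-TZVP//B3LYP-D3(BJ)/def2-SVP in the gas phase that comes to -38.2 kcal/mol. And the climb? In the calculation, on the geometries optimised at B3LYP-D3(BJ)/def2-SVP, the saddle point's and those of the minima on both sides, the barrier in electronic energy above the separated molecules in the gas phase comes to 8.5 kcal/mol at B3LYP-D3(BJ)/def2-SVP, 13.5 kcal/mol at M06-2X/6-311+G(d,p), 16.4 kcal/mol at ωB97X-D/6-311+G(d,p), 22.3 kcal/mol at ωB97X-D/def2-TZVP and 19.7 kcal/mol at ωB97M-V/def2-TZVP. The blind forecast of 23.0 kcal/mol for the barrier in electronic energy above the separated molecules at ωB97M-V/def2-TZVP//B3LYP-D3(BJ)/def2-SVP in the gas phase came out 3.3 kcal/mol too high.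

What goes into that climb? Each partner must change shape to reach the saddle point, and the electronic distortion energy of partner A at B3LYP-D3(BJ)/def2-SVP in the gas phase, 14.1 kcal/mol, is larger than that of partner B, 8.2 kcal/mol. Against that stands an electronic interaction energy of -13.7 kcal/mol between the two distorted partners at the transition state at B3LYP-D3(BJ)/def2-SVP in the gas phase.

Does the medium move the barrier? Going from the gas phase to the SMD (solvation model based on density) continuum model of acetonitrile at B3LYP-D3(BJ)/def2-SVP, in electronic energy, raises the barrier, counted from the separated molecules, by 1.1 kcal/mol. For the other medium, going from the gas phase to the SMD (solvation model based on density) continuum model of toluene at B3LYP-D3(BJ)/def2-SVP, in electronic energy, moves the barrier, counted from the separated molecules, by 0.9 kcal/mol, which counts as about the same.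

Now look at the frontier orbitals. Partner A has the HOMO of partner A at -7.3 eV at B3LYP-D3(BJ)/def2-SVP and the LUMO of partner A at -2.3 eV at B3LYP-D3(BJ)/def2-SVP. Partner B has the HOMO of partner B at -6.7 eV at B3LYP-D3(BJ)/def2-SVP and the LUMO of partner B at -1.7 eV at B3LYP-D3(BJ)/def2-SVP. Which pairing of orbitals stands closer? The gap from the HOMO of partner A to the LUMO of partner B at B3LYP-D3(BJ)/def2-SVP, 5.6 eV, is larger than the gap from the HOMO of partner B to the LUMO of partner A at B3LYP-D3(BJ)/def2-SVP, 4.4 eV.

Next comes the saddle point itself. It has a single imaginary frequency of 439i cm-1, and of the stretching of the two forming bonds in the imaginary mode, C7-C2 makes up 64%.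

What about the two lengths? Take the carbon-carbon bond. The path closes with C7-C2 measuring 1.55 Å at the product end of the path; the saddle point has C7-C2 measuring 2.23 Å at the transition state. The forecast of 2.22 Å for C7-C2 came out 0.01 Å too short, which counts as a hit.

Now take the oxygen side. The path closes with O5-C8 measuring 1.43 Å at the product end of the path; the saddle point has O5-C8 measuring 2.19 Å at the transition state. The forecast of 2.38 Å for O5-C8 came out 0.19 Å too long.

How far have the bonds come? For that you need a second measure: the bond orders are of Wiberg's kind, in the IAO basis and the charges are IAO charges, at B3LYP-D3(BJ)/def2-SVP. The new bonds show a C7-C2 bond order of 0.37 at the transition state and an O5-C8 bond order of 0.31. The bonds of the old skeleton show a C7-S6 bond order of 1.37, a C2-C8 bond order of 1.45 and an S6-O5 bond order of 1.14.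

Where has the charge gone at this point? Partner B has given up 0.09 e of charge at the transition state, and partner A has taken up 0.09 e of charge at the transition state.

Now follow the whole path. Along the path the bonds change in one stage. C7-C2 and O5-C8 are about equally far along at the transition state, with a synchronicity of 0.94 at the transition state. C7-C2 has made 37% of its change in bond order at the transition state, and O5-C8 has made 33% of its change in bond order. On average the two forming bonds stand at 35% of their change in bond order.

As to the look of the transition state, the blind forecast that the transition state would be central does not hold: the saddle point is early.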